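In `C[C:8]1=[C:5](c2ccco2)[C@H:3]2CC[C@@H:7]1[C:4]2=[O:6]>>C[C:8]1=[CH:7]CC[CH:3]=[C:5]1c1ccco1.[C-:4]#[O+:6]`, the carbonyl carbon C4 stands between two ring carbons, C3 and C7, each of which carries one hydrogen. The atoms next to these are alkene carbons: C5, bonded to C3, bears a furan ring, and C8, bonded to C7, bears a methyl group.

The step drawn here, read from left to right, is a cheletropic loss of carbon monoxide from a cyclic ketone to a diene.

The reactant `C[C:8]1=[C:5](c2ccco2)[C@H:3]2CC[C@@H:7]1[C:4]2=[O:6]` is a bicyclic ketone, a six-membered carbocycle spanned by a one-carbon carbonyl bridge. The product side holds two molecules. One is the diene `CC1=CCCC=C1c1ccco1`, a six-membered carbocycle with two double bonds. The other is carbon monoxide, `[C-:4]#[O+:6]`, which consists of C4 and O6 alone.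

Two bonds break, C3-C4 and C7-C4, and the drawing shows no bond between atoms that were unbonded in the reactant. What is new on the product side lies in the bond orders of the ring. C3-C5 rises to a double bond and C8-C7 rises to a double bond, while C5-C8 drops to a single bond. In the diene, the furan ring and the methyl group stand on its two inner carbons, C5 and C8, and the outer carbons, C3 and C7, carry one hydrogen each. C4-O6, drawn double in the ketone, is drawn triple in carbon monoxide, with a formal negative charge on C4 and a formal positive charge on O6.

The class is one in which one molecule becomes two; the geometries, the harmonic frequencies and the energies all come from one level, B3LYP-D3(BJ)/def2-SVP in the gas phase; for both reaction energies the reactant side's energy is taken off the product side's: a difference between the separate, relaxed molecules of the two sides; 298.15 K, every species an ideal gas at 1 atm. This step has an electronic reaction energy of 15.8 kcal/mol; in free energy it stands at 1.1 kcal/mol: a correction of -14.7 kcal/mol. -12.0 kcal/mol is the entropy term by itself: splitting one molecule into two trades vibration for translation and rotation; beside the entropy term stands -2.7 kcal/mol of zero-point energy and thermal enthalpy. Over 8,144 computed steps of every class in which one molecule becomes two (up to 24 non-hydrogen atoms), the corrections have their median at -15.1 kcal/mol; -17.1 kcal/mol to -13.3 kcal/mol holds four in five; so a step of no known class is estimated by its electronic reaction energy less 15.1 kcal/mol, with 2.0 kcal/mol as the margin. The margin is too narrow for some kinds of splitting, though, which take off about 18 kcal/mol. In this class by itself 454 steps are counted: a median correction of -14.8 kcal/mol, with four in five from -15.3 kcal/mol to -14.1 kcal/mol; the step told here stands inside that range. For a further step of the class: take 14.8 kcal/mol off its electronic reaction energy to obtain the one in free energy; margin 0.7 kcal/mol (how far that range reaches from its median); neither margin says how accurate a reaction energy is at this level: each measures the spread of the correction. Here the rule by the count of molecules yields 0.7 kcal/mol and the calculation 1.1 kcal/mol: a gap of 0.4 kcal/mol, inside that rule's margin of 2.0 kcal/mol. By the class's median, 15.8 kcal/mol less 14.8 kcal/mol, the estimate for this step is 1.0 kcal/mol: a gap of 0.1 kcal/mol to the computed 1.1 kcal/mol, inside the class's margin of 0.7 kcal/mol; the nearer estimate is the class's. With the geometries unchanged, a better level, ωB97M-V/def2-TZVP, gives this step an electronic reaction energy of +11.2 kcal/mol. In free energy that makes -3.5 kcal/mol, which is downhill, not uphill.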